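A: Here is the step as drawn: `Clc1c(Cl)cc2nc([C@](C[C:1]#[CH:7])(C(F)(F)F)O)[nH]c2c1.O(C)c1ccc(cc1)[N:4]=[N+:6]=[N-:3]>>c1c2c(cc(c1Cl)Cl)[nH]c(n2)[C@@](O)(C(F)(F)F)C[c:1]1[cH:7][n:3][n:6][n:4]1-c1ccc(cc1)OC`. On the substrate, C1 is the internal alkyne carbon and carries a methylene group. That methylene joins it to a carbon bearing a hydroxyl group, a trifluoromethyl group and a benzimidazole ring with two chlorines on its benzo part. C7, the other alkyne carbon, bears one hydrogen.

B: And the anisyl azide?

A: N4 bears the methoxyphenyl ring, N6 is the central nitrogen and N3 is the terminal one. The methoxy group stands para to the azide group on that ring.

B: Which atoms pair up?

A: C7-N3 forms, and C1-N4 forms. The product holds a five-membered ring. In that ring, N4 carries the methoxyphenyl ring and its neighbour C1 carries the methylene group. C7 keeps its hydrogen. The carbon with the hydroxyl group is drawn on both sides, and none of its own bonds changes. The reaction is a cycloaddition of an azide to a terminal alkyne that gives the 1,5-triazole.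

B: The methylene group and the aryl group land on neighbouring ring atoms. That leaves plenty open. How far apart are the atoms of each new bond at the transition state, and which of the new bonds is shorter there?

A: C7-N3 at the transition state, 2.08 Å, is shorter than C1-N4, 2.19 Å.

B: And in the product ring?

A: The ring has C7-N3 of length 1.36 Å in the path's last minimum and C1-N4 at 1.36 Å in the path's last minimum.

B: Lengths are one measure. What else describes these bonds at the transition state?

A: Before the numbers, note that GFN2-xTB provided the Wiberg bond orders and the charges. The transition state shows a bond order of 0.31 for C7-N3 at the saddle point and a bond order of 0.23 for C1-N4.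

B: And C7-C1 and N6-N3, the multiple bonds inside each partner?

A: The same structure has a bond order of 2.57 for C7-C1 and a bond order of 2.08 for N6-N3.

B: Which partner gives electrons to the other?

A: In the calculation, the substrate has given up electron density at the transition state, and the anisyl azide has taken up electron density at the transition state.

B: How high is the step?

A: OrbMol v2 (a neural network potential) yielded both geometries and energies. The potential was trained to match ωB97M-V with def2-TZVPD. Energies and geometries both include a correction from a small network taught on related steps at the potential's target DFT level. Now the height: barriers count from the complex of the two partners, in gas-phase electronic energy. The computation gives a 26.0 kcal/mol barrier for this step. Only one starting arrangement and conformer of the partners was followed.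

B: And where does the step stop?

A: Its balance is an energy of reaction of -65.9 kcal/mol, between the two end minima.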